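Read the drawing before trusting any number: `c1coc([C:3]#[N+:8][CH-:4]/[CH:9]=[CH:1]\[CH3:10])c1>>c1coc(/[CH:3]=[N:8]/[CH:4]=[CH:9]\[CH:1]=[CH2:10])c1`. On the left, the nitrile carbon C3 carries a furan ring and is joined to N8, the atom with the formal positive charge. Next to N8 stands C4, with the formal negative charge. From C4 the chain runs through the double bond between C9 and C1 to the methyl carbon C10, which holds H10, the hydrogen that moves.

As drawn, from left to right, this step is a [1,6] shift of hydrogen from a methyl group, cis to the dipole on the far carbon of the vinyl group, to the nitrile carbon of a C-vinyl nitrile ylide, giving a 2-azatriene.

What has to change is plain from the two sides. H10-C10 breaks and H10-C3 forms. Along the chain, C10-C1 rises to a double bond, C1-C9 drops to a single bond, C9-C4 rises to a double bond and N8-C3 drops from a triple to a double bond.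

Two things still have to be known. How high is the saddle point between these two ends? And when somebody quotes "the barrier", which barrier is meant: how far does the figure move from one kind of energy to the next, and does the standard state move it at all?

A convention comes first: energies are given in electronic energy at ωB97M-V/def2-TZVP//B3LYP-D3(BJ)/def2-SVP in the gas phase and a barrier is counted from the minimum at the reactant end of the path, unless something else is named. The hydrogen on its way from C10 to C3 meets a 13.4 kcal/mol barrier at ωB97M-V/def2-TZVP//B3LYP-D3(BJ)/def2-SVP in the gas phase, in electronic energy, above the minimum at the reactant end of the path.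

What does that figure leave out? A bare electronic energy omits the vibrations of the nuclei. Counting them leaves an 11.3 kcal/mol barrier at ωB97M-V/def2-TZVP//B3LYP-D3(BJ)/def2-SVP in the gas phase, in electronic energy with zero-point energy, above the minimum at the reactant end of the path.

The next question concerns heat. The enthalpy of activation is the heat taken up, at constant pressure, in carrying the reactant to the saddle point. The calculation arrives at a 10.3 kcal/mol barrier at ωB97M-V/def2-TZVP//B3LYP-D3(BJ)/def2-SVP in the gas phase, in enthalpy, above the minimum at the reactant end of the path.

The last kind is free energy, and two choices inside it need checking: the treatment of the low modes and the standard state. The harmonic treatment gives a 12.8 kcal/mol barrier at ωB97M-V/def2-TZVP//B3LYP-D3(BJ)/def2-SVP in the gas phase, in free energy (harmonic, 1 atm), above the minimum at the reactant end of the path. Handling the low modes after Grimme gives a 12.3 kcal/mol barrier at ωB97M-V/def2-TZVP//B3LYP-D3(BJ)/def2-SVP in the gas phase, in free energy (low modes after Grimme, 1 atm), above the minimum at the reactant end of the path.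

Does the standard state matter here? Taking the harmonic treatment to the molar state gives a 12.8 kcal/mol barrier at ωB97M-V/def2-TZVP//B3LYP-D3(BJ)/def2-SVP in the gas phase, in free energy (harmonic, 1 M), above the minimum at the reactant end of the path. The same change in the Grimme treatment gives a 12.3 kcal/mol barrier at ωB97M-V/def2-TZVP//B3LYP-D3(BJ)/def2-SVP in the gas phase, in free energy (low modes after Grimme, 1 M), above the minimum at the reactant end of the path.

One question remains: where does the step lead? It ends at `[CH2:10]=[CH:1]/[CH:9]=[CH:4]\[N:8]=[CH:3]\c1ccco1`, with the former H10 now on C3.

The step shows a -16.6 kcal/mol reaction energy at B3LYP-D3(BJ)/def2-SVP in the gas phase, in electronic energy, between the minima at the two ends of the path.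

The step has a -21.3 kcal/mol reaction energy at ωB97M-V/def2-TZVP//B3LYP-D3(BJ)/def2-SVP in the gas phase, in electronic energy, between the minima at the two ends of the path.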